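How does this step run from left to right, and how high is its barrier: `FC(F)(F)[C:5]1=[CH:7][C@H:8](c2ncco2)[O:3]1>>FC(F)(F)[C:5](/[CH:7]=[CH:8]/c1ncco1)=[O:3]`?

Let us start with the bonds. The one bond that has to break is O3-C8, and no connection forms between atoms that were apart. Three further bonds change as drawn. O3-C5 rises to a double bond, C7-C8 rises to a double bond, and C5-C7 drops to a single bond. As drawn, from left to right, this step is a four-electron ring opening of a 2H-oxete.

Now look at what sits on those atoms. The reactant holds a four-membered ring with one oxygen and three carbons. Its members, going round, are O3, C5, C7 and C8. C5 carries the trifluoromethyl group, and C8 carries a hydrogen and an oxazole ring, joined through the carbon between that ring's oxygen and nitrogen. On the right of the arrow the four-membered ring is gone: O3 is a carbonyl oxygen on C5, and the chain runs on through C7 and C8 to the oxazole ring.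

That leaves several open questions. How far has O3-C8 stretched at the transition state? How do the three other bonds stand at that point? Does charge gather on O3 as it parts from C8? And how high is the climb?

Take the stretch. The calculation has O3-C8 at 1.49 Å at the reactant end of the path and O3-C8 at 1.97 Å at the transition state. The bond orders are of Wiberg's kind, in the IAO basis and the charges are IAO charges, at B3LYP-D3(BJ)/def2-SVP. The breaking bond keeps an O3-C8 bond order of 0.50 at the transition state. O3-C8 has covered 47% of the way to its product bond order. Around it, the ring bonds show an O3-C5 bond order of 1.31, a C7-C8 bond order of 1.16 and a C5-C7 bond order of 1.55.

Where does that put the saddle point between the two ends? The transition state is central. The path runs in one stage.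

Now the charge on the two atoms that part. The calculation places O3 with a charge of -0.36 e at the reactant end of the path and O3 with a charge of -0.42 e at the transition state. At the other end of the breaking bond stand C8 with a charge of 0.09 e at the reactant end of the path and C8 with a charge of 0.06 e at the transition state.

Last, the energy. What follows is electronic energy at PBE0-D3(BJ)/def2-SVP on geometries from B3LYP-D3(BJ)/def2-SVP in the gas phase wherever nothing else is named, with each barrier counted from the reactant at its lowest located minimum. Getting over the saddle point takes a barrier in electronic energy above the reactant at its lowest located minimum at PBE0-D3(BJ)/def2-SVP//B3LYP-D3(BJ)/def2-SVP in the gas phase that comes to 20.7 kcal/mol. The step ends with a -30.1 kcal/mol reaction energy in electronic energy between the separate, relaxed molecules of the two sides at PBE0-D3(BJ)/def2-SVP//B3LYP-D3(BJ)/def2-SVP in the gas phase.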